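Drawn as `[C@@H]1(N(C)[CH:5]CS1)c1csc(n1)-c1c(O)cc(cc1)O.[CH2:9]=[CH:6]C#N>>c1(-c2c(O)cc(O)cc2)scc(n1)[C@H]1N(C)[C@@H:5](CS1)[CH2:9][CH:6]C#N`, this case places the unpaired electron of the substrate on C5. That carbon carries one hydrogen and sits in a ring between the nitrogen that bears the methyl group and a ring methylene group, itself bonded to sulfur. The thiazole ring with its dihydroxyphenyl group is attached to the ring carbon on the other side of that nitrogen. In the acrylonitrile, C9 is the unsubstituted methylene end of the alkene, and C6 bears the cyano group and one hydrogen. What happens here is an addition of a carbon radical to an alkene that bears an acceptor group. One bond forms, C5-C9, and C9-C6 drops to a single bond. In the product the unpaired electron is drawn on C6, beside the cyano group, and C5 is a stereocentre of defined configuration.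

Two questions about the geometry are open. How far apart are C5 and C9 at the saddle point, and how far has C9-C6 moved from its alkene length toward its length in the product? The computed structure has C5-C9 at 2.35 Å in the transition structure and a C9-C6 distance of 1.36 Å at the saddle. For the alkene bond, the comparison is a C9-C6 distance of 1.33 Å at the path's start. Beside these stand a C5-C9 distance of 1.55 Å in the path's last minimum and a C9-C6 distance of 1.49 Å at the path's end.

What remains is the energy: what is the barrier, and where does the step lie overall? For these numbers, the scale is gas-phase electronic energy, from the complex of both partners. Behind the geometries and energies stands OrbMol v2, a neural network potential. The computation finds a barrier of 4.0 kcal/mol. Computed for the same step is a -20.5 kcal/mol reaction energy from start to end of the path. The start is one located arrangement of the partners, in one conformer, which need not be the lowest. The potential was built to copy ωB97M-V/def2-TZVPD.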